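What do the drawn structures alone allow one to say? The reactant `C[O:6]/[N+:1](C)=[C-:7]\[CH:3]=[C:9]=[O:8]` carries a methoxy group and a methyl group on the positively charged nitrogen N1. N1 is double-bonded to C7, which bears the negative formal charge. C7 is joined to the carbon C3, which has one hydrogen, and C3 is the inner end of a cumulated unit running through C9 to the terminal oxygen O8. The product `C[O:6][C:9](=[O:8])[CH:3]=[C:7]=[N:1]C` has the methoxy oxygen O6 on C9, which is now the carbonyl carbon of a methyl ester, while C3, C7 and N1 make up a new cumulated chain that ends in the methyl group on nitrogen.

Comparing the two drawings, the methoxy group moves from nitrogen to carbon. C9-O6 forms. O6-N1 breaks. C9-C3 drops to a single bond, and C3-C7 rises to a double bond. The atoms O6, N1, C7, C3 and C9 make up the ring of five reacting atoms at the transition state.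

That leaves open what the drawings cannot tell. Where on the path does the energy reach its top, and how high is that top? Where do the two bonds to O6 stand at that place? Which of the two changes ahead of the other? How does the molecule look at the product end of the path?

Two conventions have to be fixed before any answer means something. For the energies, the level is B3LYP-D3(BJ)/def2-SVP in the gas phase and the energies are given in electronic energy, unless something else is named; a barrier is counted from the minimum at the reactant end of the path. For the bonds, by bond order is meant the Wiberg bond order in the IAO basis, by charge the IAO charge.

The place to look at is the top of the path, with the eye on O6 and its two neighbours. In the calculation, the transition state lies at 18% of the stretch of the path in which the bonds change. There the methoxy oxygen is held between nitrogen and carbon: 18% into the stretch of the path in which the bonds change, the electronic energy at B3LYP-D3(BJ)/def2-SVP in the gas phase stands at 2.6 kcal/mol above the minimum at the reactant end of the path; C9-O6 is 2.12 Å long (bond order 0.23), O6-N1 is 1.69 Å long (0.56).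

How much weight can the height of this top bear? The path's own value is a 2.6 kcal/mol barrier in electronic energy above the minimum at the reactant end of the path at B3LYP-D3(BJ)/def2-SVP in the gas phase. A sceptic asks for a second opinion on the same geometries, and that opinion is a 7.6 kcal/mol barrier in electronic energy above the minimum at the reactant end of the path at ωB97M-V/def2-TZVP//B3LYP-D3(BJ)/def2-SVP in the gas phase.

Next comes the question of sequence, which a single point of the path cannot settle. Followed over its whole length, along the path O6-N1 changes before C9-O6. Does a resting place lie between the two events? The computed profile says that the path has a single stage.

What remains is the product end, where the thing to check is whether O6 has let go of nitrogen and how it is held by the carbonyl carbon: 97% into the stretch of the path in which the bonds change, the electronic energy at B3LYP-D3(BJ)/def2-SVP in the gas phase stands at 44.3 kcal/mol below the minimum at the reactant end of the path; C9-O6 is 1.41 Å long (bond order 0.94), O6-N1 is 2.46 Å long (0.00).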